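Look at the two molecules you are given. One is `C[CH:2]=[O:4]`, where C2 carries a hydrogen and a carbon substituent and is drawn with a double bond to O4. The other is `N=[C:6]=[NH:8]`, where C6 stands between two nitrogen atoms and is drawn with a double bond to both. The product is `[H]/N=[C:6]1\[O:4][CH:2](C)[NH:8]1`. What has happened? Read round the product ring: C6, O4, C2, N8, and back to C6. It is a ring of four atoms as drawn. To close it, C2-N8 forms and O4-C6 forms. C2-O4 drops to a single bond, and N8-C6 drops to a single bond too. The second nitrogen on C6 stays outside the ring and keeps its double bond.

Now you want a barrier, and you have no computer. What can you lean on? A collection of reactions whose bonds change in the same way.

What makes these reactions one class: C2-N8 and O4-C6 form, and C2-O4 and N8-C6 change their bond order; two reactant molecules; the RGD1 data set, computed anew at B3LYP-D3(BJ)/def2-SVP. Nothing else is shared by rule. The numbers of the class are counted over the 34 reactions of this class from the RGD1 data set that we have computed anew, each with a path of our own that joins its two ends.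

Energies come next. A word on bookkeeping: barriers are counted from the complex of the two partners; unless something else is named they are given in electronic energy, in the gas phase, at ωB97M-V/def2-TZVP//B3LYP-D3(BJ)/def2-SVP.

How good is such a card as an estimator? You test it on its own entries, and the test yields a mean absolute error of 10.0 kcal/mol for the card's own estimate of the barrier in electronic energy (the median of the other members), each member left out in turn. How often does it land close? In that count, for 18% of the members the left-out estimate lies within two kcal/mol of the calculated barrier. Keep these two numbers in view while you use the card.

Where does the card place its anchor? The collection has a median barrier of the class of 41.6 kcal/mol in electronic energy above the complex of the two partners. It also has a median reaction energy of the class of 15.1 kcal/mol in electronic energy. Remember that a median is a median and is not this reaction's barrier.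

Then you turn the card on our case. Here the class card's estimate of 42.1 kcal/mol for the barrier in electronic energy above the complex of the two partners at ωB97M-V/def2-TZVP//B3LYP-D3(BJ)/def2-SVP in the gas phase, made without this reaction, came out 3.2 kcal/mol too high.

What does the saddle point of this reaction itself give? The optimised path has a barrier of 38.9 kcal/mol in electronic energy above the complex of the two partners at ωB97M-V/def2-TZVP//B3LYP-D3(BJ)/def2-SVP in the gas phase. Between its two ends the calculation finds a reaction energy of -6.9 kcal/mol in electronic energy between the minima at the two ends of the path at ωB97M-V/def2-TZVP//B3LYP-D3(BJ)/def2-SVP in the gas phase. On the position of the saddle point along the path, the transition state is early.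

You can play the same game with geometry. How long are the two forming bonds at the saddle points of the collection? For one bond there is a median C2-N8 length of 1.96 Å at the transition states of the class. For the other, the spread runs between a 10th-percentile O4-C6 length of 1.61 Å and a 90th-percentile O4-C6 length of 2.16 Å. And for our four reacting atoms, which form a ring of four at the transition state? For the carbon-nitrogen contact, the class card's estimate of 1.98 Å for C2-N8 at the transition state, made without this reaction, came out 0.21 Å too long. For the oxygen-carbon contact, the class card's estimate of 1.82 Å for O4-C6 at the transition state, made without this reaction, came out 0.19 Å too short. The optimised saddle point of this reaction has lengths of 1.77 Å for C2-N8 and 2.01 Å for O4-C6 at the transition state.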